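Drawn with labels, the step is `c1coc(/[CH:8]=[CH:3]\[CH2:7][SiH3:4])c1>>c1coc([C@@H:8]([SiH3:4])[CH:3]=[CH2:7])c1`. On the left, a furan ring sits on C8, C8 is double-bonded to C3, and C3 is joined to the methylene carbon C7, which carries the silyl group through Si4. On the right, the silyl group sits on C8, next to the furan ring, and C3 and C7 make up a vinyl group. C8 in the product carries four different groups: a hydrogen, the silyl group, the furan ring and the vinyl group. As drawn, from left to right, this step is a 1,3-silyl shift of an allylsilane.

Si4-C8 forms and Si4-C7 breaks. C7-C3 rises to a double bond and C3-C8 drops to a single bond. The silicon has to cross the three-carbon chain from one end to the other. Does Si4 let go of C7 and only then reach C8, or does it hold both carbons at once? Where does it stand at the saddle point?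

Start with the distances. For reference, the optimised structures have Si4-C7 measuring 1.90 Å at the reactant end of the path and Si4-C8 measuring 1.92 Å at the product end of the path. The saddle point, with a single imaginary frequency of 305i cm-1, has Si4-C8 at 2.40 Å and Si4-C7 at 2.44 Å at the transition state.

And how far has each bond travelled? The charges are IAO charges and the bond orders are of Wiberg's kind, in the IAO basis, at B3LYP-D3(BJ)/def2-SVP. The calculation has a bond order of 0.22 for Si4-C8 at the transition state beside a bond order of 0.19 for Si4-C7. Put as progress, Si4-C8 has made 23% of its change in bond order, while Si4-C7 has made 81% of its change in bond order. As for the sequence, along the path Si4-C7 changes before Si4-C8, and along the path the bonds change in one stage.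

What of the three-carbon chain itself? There the saddle point has a bond order of 1.31 for C7-C3 at the transition state and a bond order of 1.19 for C3-C8.

How does charge shift as the silicon moves? The computed values give Si4 with a charge of 0.64 e at the reactant end of the path and then Si4 with a charge of 0.73 e at the transition state. The carbon it leaves has C7 with a charge of -0.52 e at the reactant end of the path, then C7 with a charge of -0.41 e at the transition state. The carbon it goes to has C8 with a charge of -0.18 e at the reactant end of the path, then C8 with a charge of -0.28 e at the transition state.

Where does the saddle point lie between the two ends? The saddle point is central, and on average the two forming and breaking bonds stand at 52% of their change in bond order at the transition state.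

That leaves the energy, the part a synthetic chemist asks about next. What follows is free energy (low modes after Grimme, 1 M) at ωB97X-D/def2-SVP on geometries from B3LYP-D3(BJ)/def2-SVP in the gas phase wherever nothing else is named, with each barrier counted from the minimum at the reactant end of the path. To get across, the silyl group faces a barrier in free energy (low modes after Grimme, 1 M) above the minimum at the reactant end of the path at ωB97X-D/def2-SVP//B3LYP-D3(BJ)/def2-SVP in the gas phase that comes to 51.1 kcal/mol. And where does the step end? The calculation finds a reaction energy in free energy (low modes after Grimme, 1 M) between the minima at the two ends of the path at ωB97X-D/def2-SVP//B3LYP-D3(BJ)/def2-SVP in the gas phase that comes to 6.2 kcal/mol.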